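I start from the bonds in `C[C:4]#[C:7]C.c1coc([S:3][OH:1])c1>>C/[CH:4]=[C:7](\C)[S@@:3](c1ccco1)=[O:1]`. C4-H1 forms, C7-S3 forms, and O1-H1 breaks. S3-O1 rises to a double bond. C4-C7 is drawn triple on the left and double on the right. C4 and C7 are the alkyne carbons, each with its methyl group. S3 carries the furan ring and O1, and O1 carries H1. So H1 moves from O1 to C4, and S3 bonds to C7.

The step drawn here, read from left to right, is a syn addition of a sulfenic acid to an alkyne over five centres, giving the vinyl sulfoxide.

Now the open questions. How high is this barrier? Which energy do I quote? How far does the number move when I change the kind of energy, and how far when I change the method?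

I need a convention before any number: what follows is electronic energy at ωB97M-V/def2-TZVP on geometries from B3LYP-D3(BJ)/def2-SVP in the gas phase, with each barrier counted from the separated molecules, wherever nothing else is named. On that footing the saddle point sits at a 20.6 kcal/mol barrier at ωB97M-V/def2-TZVP//B3LYP-D3(BJ)/def2-SVP in the gas phase, in electronic energy, above the separated molecules. I take that as my reference and step through the kinds of energy.

Zero-point energy is the vibrational energy a molecule keeps in its ground state, even at absolute zero. I include it, and the saddle point carries a 19.0 kcal/mol barrier at ωB97M-V/def2-TZVP//B3LYP-D3(BJ)/def2-SVP in the gas phase, in electronic energy with zero-point energy, above the separated molecules. I also note that going from electronic energy to electronic energy with zero-point energy at B3LYP-D3(BJ)/def2-SVP in the gas phase lowers the barrier, counted from the separated molecules, by 1.6 kcal/mol. Enthalpy is next, and I write down an 18.3 kcal/mol barrier at ωB97M-V/def2-TZVP//B3LYP-D3(BJ)/def2-SVP in the gas phase, in enthalpy, above the separated molecules.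

Now free energy. The calculation places the saddle point at a 31.0 kcal/mol barrier at ωB97M-V/def2-TZVP//B3LYP-D3(BJ)/def2-SVP in the gas phase, in free energy (harmonic, 1 atm), above the separated molecules. I note the shift as well: going from electronic energy to free energy (harmonic, 1 atm) at B3LYP-D3(BJ)/def2-SVP in the gas phase raises the barrier, counted from the separated molecules, by 10.4 kcal/mol. The low modes come next, and I get a 31.2 kcal/mol barrier at ωB97M-V/def2-TZVP//B3LYP-D3(BJ)/def2-SVP in the gas phase, in free energy (low modes after Grimme, 1 atm), above the separated molecules.

Then I change the standard state. The harmonic treatment now gives a 29.1 kcal/mol barrier at ωB97M-V/def2-TZVP//B3LYP-D3(BJ)/def2-SVP in the gas phase, in free energy (harmonic, 1 M), above the separated molecules. With the low modes treated as before, I arrive at a 29.3 kcal/mol barrier at ωB97M-V/def2-TZVP//B3LYP-D3(BJ)/def2-SVP in the gas phase, in free energy (low modes after Grimme, 1 M), above the separated molecules.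

That settles the kinds of energy, so I turn to the method and keep the geometries. Keeping the structures of the saddle point and of the minima on both sides as B3LYP-D3(BJ)/def2-SVP gave them, the barrier in electronic energy above the separated molecules in the gas phase is 13.8 kcal/mol at B3LYP-D3(BJ)/def2-SVP, 14.1 kcal/mol at B3LYP-D3(BJ)/6-31G(d), 23.4 kcal/mol at M06-2X/6-311+G(d,p), 23.2 kcal/mol at ωB97X-D/6-311+G(d,p) and 20.6 kcal/mol at ωB97M-V/def2-TZVP. I take the shifts one at a time. To begin, in electronic energy in the gas phase, the change from B3LYP-D3(BJ)/def2-SVP to B3LYP-D3(BJ)/6-31G(d)//B3LYP-D3(BJ)/def2-SVP moves the barrier, counted from the separated molecules, by 0.3 kcal/mol: the two values count as about the same. Next, in electronic energy in the gas phase, the change from B3LYP-D3(BJ)/def2-SVP to M06-2X/6-311+G(d,p)//B3LYP-D3(BJ)/def2-SVP raises the barrier, counted from the separated molecules, by 9.6 kcal/mol. Then, in electronic energy in the gas phase, the change from B3LYP-D3(BJ)/def2-SVP to ωB97X-D/6-311+G(d,p)//B3LYP-D3(BJ)/def2-SVP raises the barrier, counted from the separated molecules, by 9.4 kcal/mol.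

Where does the step lead? The path has a -7.2 kcal/mol reaction energy at B3LYP-D3(BJ)/def2-SVP in the gas phase, in electronic energy, between the minima at the two ends of the path. The step also has a -14.4 kcal/mol reaction energy at ωB97M-V/def2-TZVP//B3LYP-D3(BJ)/def2-SVP in the gas phase, in electronic energy, between the minima at the two ends of the path.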